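How far off was a forecast of this step, made from the structures alone?

Let us take it slowly. The forecaster could see the drawn structures, the bonds that change, the level, the medium and the question put to it. It could see no number from the calculation: no energy, no length, no bond order. The reaction in front of it was this: `COCC[S:6]C.C=C[CH2:4][Cl:9]>>C=C[CH2:4][S@@+:6](C)CCOC.[Cl-:9]`. As drawn, from left to right, this step is a bimolecular alkylation of a sulfide by an alkyl halide to a sulfonium salt. Partner A is `COCC[S:6]C`, which bears S6, and partner B is `C=C[CH2:4][Cl:9]`, which bears C4 and Cl9.

Look first at what is drawn. S6 carries a methyl group and a methoxyethyl chain. C4 is the methylene carbon between a vinyl group and Cl9. S6-C4 forms and C4-Cl9 breaks, and two neutral molecules on the left become a sulfonium cation and a chloride anion on the right.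

The forecaster reasoned that the vinyl group beside C4 should ease the passage through conjugation. It reasoned that the polar medium should help the charges appearing on the way to an ion pair. The forecaster judged that breaking the carbon-chlorine bond would still cost energy, and that bringing two molecules together would add a penalty in free energy. The forecaster weighed these costs and reliefs in one figure for the barrier, as any forecaster would have to.

For the geometry, sulfur was thought to be soft and polarizable, so its bond to C4 should still be long at the transition state. The forecaster expected the carbon-chlorine bond to be stretched beyond its normal length by then. It reasoned that bond breaking should be advanced, and that the new bond should stay extended. It expected the products to lie somewhat above the reactants in free energy. The forecaster concluded that the transition state should be central.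

Now to the calculation, starting with the separate partners and their frontier orbitals. The gap from the HOMO of partner A to the LUMO of partner B at B3LYP-D3(BJ)/ma-def2-SVP (with p functions on hydrogen), 5.3 eV, is smaller than the gap from the HOMO of partner B to the LUMO of partner A at B3LYP-D3(BJ)/ma-def2-SVP (with p functions on hydrogen), 8.0 eV.

Next comes the saddle point that joins the two sides of the reaction. It has a single imaginary frequency of 270i cm-1.

Take the bond that forms. As a yardstick, the path gives S6-C4 measuring 1.85 Å at the product end of the path. The optimised saddle structure has S6-C4 measuring 2.65 Å at the transition state. The forecast of 2.50 Å for S6-C4 came out 0.15 Å too short, which counts as a hit.

The bond that breaks gets the same treatment. Its yardstick is C4-Cl9 measuring 1.85 Å at the reactant end of the path. The saddle structure shows C4-Cl9 measuring 2.45 Å at the transition state. On that length, the forecast of 2.30 Å for C4-Cl9 came out 0.15 Å too short, which counts as a hit.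

The next matter is the look of the transition state, and for that we need a second measure beside the lengths. Bond orders are Wiberg bond orders in the IAO basis and charges are IAO charges, at B3LYP-D3(BJ)/ma-def2-SVP (with p functions on hydrogen). On that scale the structure carries S6-C4 with a bond order of 0.28 at the transition state and C4-Cl9 with a bond order of 0.37. S6-C4 has covered 30% of the way to its product bond order. C4-Cl9 has covered 61% of the way to its product bond order. On average the two forming and breaking bonds stand at 45% of their change in bond order. The two bonds show a synchronicity of 0.66 at the transition state. As for where the saddle point stands on the path, the blind forecast that the transition state would be central holds: the transition state is central. C4-Cl9 is further along than S6-C4 at the transition state. Along the path the bonds change in one stage.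

Energies remain, and they close the account. Barriers are counted from the separated molecules; unless something else is named they are given in free energy (low modes after Grimme, 1 atm), in a conductor-like polarizable continuum model of acetonitrile, at ωB97M-V/def2-TZVP//B3LYP-D3(BJ)/ma-def2-SVP (with p functions on hydrogen); the geometries were optimised in that medium too. The overall step carries a reaction energy of 4.4 kcal/mol in free energy (low modes after Grimme, 1 atm) between the separate, relaxed molecules of the two sides at ωB97M-V/def2-TZVP//B3LYP-D3(BJ)/ma-def2-SVP (with p functions on hydrogen) in a conductor-like polarizable continuum model of acetonitrile. To get across, the step has to pass a 30.5 kcal/mol barrier in free energy (low modes after Grimme, 1 atm) above the separated molecules at ωB97M-V/def2-TZVP//B3LYP-D3(BJ)/ma-def2-SVP (with p functions on hydrogen) in a conductor-like polarizable continuum model of acetonitrile. The blind forecast of 24.0 kcal/mol for the barrier in free energy (low modes after Grimme, 1 atm) above the separated molecules at ωB97M-V/def2-TZVP//B3LYP-D3(BJ)/ma-def2-SVP (with p functions on hydrogen) in a conductor-like polarizable continuum model of acetonitrile came out 6.5 kcal/mol too low.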